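Student: When a paper quotes a barrier for a step like `C=[C:2](C/[N:1]=[C:7](/C)O)[NH2:9]>>C=[C:2]1C[N:1]1[C:7](C)(O)[NH2:9]`, how high is it, and how does the figure depend on the level named beside it?

Tutor: Let us start with the molecule as it is drawn, `C=[C:2](C/[N:1]=[C:7](/C)O)[NH2:9]`. C2 is one end of a terminal carbon-carbon double bond. It carries the amino group N9 and a methylene group, and that methylene group leads on to N1. N1 is doubly bonded to C7, and C7 bears a methyl group and a hydroxyl group. So the amino nitrogen and the imine carbon are held apart by the chain through C2, the methylene carbon and N1.

Now look at `C=[C:2]1C[N:1]1[C:7](C)(O)[NH2:9]`. The amino group has moved: C2-N9 breaks and C7-N9 forms. C2 finds a new partner, as C2-N1 forms. That closes a ring of three atoms in the drawn molecule, made of C2, the methylene carbon and N1, with the methylene end of the old double bond still attached outside it. C7-N1 drops to a single bond, and C7 ends up with four single bonds, to methyl, hydroxyl, N9 and N1.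

At the saddle point the reacting atoms N1, C2, N9 and C7 form a ring of four atoms. How high does such a saddle point lie? Before any energy, the convention: energies are given in electronic energy at B3LYP-D3(BJ)/def2-SVP in the gas phase, unless something else is named, and a barrier is counted from the minimum at the reactant end of the path. The saddle point and the minima on both sides were optimised there, and every other level is a single point on those structures.

At the geometry's own level the climb is an 83.1 kcal/mol barrier in electronic energy above the minimum at the reactant end of the path at B3LYP-D3(BJ)/def2-SVP in the gas phase. The far end of the path gives a reaction energy in electronic energy between the minima at the two ends of the path at B3LYP-D3(BJ)/def2-SVP in the gas phase that comes to 29.4 kcal/mol.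

What happens to the number when the level is exchanged? Take the nearest name to begin with: in electronic energy in the gas phase, the change from B3LYP-D3(BJ)/def2-SVP to B3LYP/def2-SVP//B3LYP-D3(BJ)/def2-SVP moves the barrier, counted from the minimum at the reactant end of the path, by 0.7 kcal/mol, which counts as about the same. Across the step, this level yields a reaction energy in electronic energy between the minima at the two ends of the path at B3LYP/def2-SVP//B3LYP-D3(BJ)/def2-SVP in the gas phase that comes to 29.9 kcal/mol.

Next comes a different name with a different basis set: in electronic energy in the gas phase, the change from B3LYP-D3(BJ)/def2-SVP to M06-2X/def2-TZVP//B3LYP-D3(BJ)/def2-SVP lowers the barrier, counted from the minimum at the reactant end of the path, by 1.5 kcal/mol. Its companion number is a reaction energy in electronic energy between the minima at the two ends of the path at M06-2X/def2-TZVP//B3LYP-D3(BJ)/def2-SVP in the gas phase that comes to 24.8 kcal/mol.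

For the fourth level, in electronic energy in the gas phase, the change from B3LYP-D3(BJ)/def2-SVP to ωB97M-V/def2-TZVP//B3LYP-D3(BJ)/def2-SVP lowers the barrier, counted from the minimum at the reactant end of the path, by 2.7 kcal/mol. The two minima are then separated by a reaction energy in electronic energy between the minima at the two ends of the path at ωB97M-V/def2-TZVP//B3LYP-D3(BJ)/def2-SVP in the gas phase that comes to 26.6 kcal/mol.

To answer your question with all four side by side, the barrier in electronic energy above the minimum at the reactant end of the path in the gas phase, always with the saddle point and the minima on both sides as optimised at B3LYP-D3(BJ)/def2-SVP, comes to 83.1 kcal/mol at B3LYP-D3(BJ)/def2-SVP, 83.8 kcal/mol at B3LYP/def2-SVP, 81.6 kcal/mol at M06-2X/def2-TZVP and 80.4 kcal/mol at ωB97M-V/def2-TZVP.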